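Notes to self, beginning with what is drawn: `C[C@H]([C@H]1C[C@@H]2C[C@H]1C[C@@H]2N=C=S)[OH:1].CC(C)[C:3](=O)[n+:2]1ccc(N2CCCC2)cc1.CC(=O)[O-:6]>>CC(C)[C:3](=O)[O:1][C@H](C)[C@H]1C[C@@H]2C[C@H]1C[C@@H]2N=C=S.CC(=O)[OH:6].c1c[n:2]ccc1N1CCCC1`.

Left side: the substrate is a secondary alcohol on a bicyclic carbon frame, with O1 carrying H1. The isobutyryl pyrrolidinopyridinium has its acyl carbon C3 bonded to the ring nitrogen N2, and N2 bears the formal positive charge. The acetate carries its negative charge on O6. Right side: O1 is bonded to C3 in the ester, O6 carries the former H1, and N2 is the neutral ring nitrogen of the pyridine. So O1-C3 forms, H1-O6 forms, C3-N2 breaks and O1-H1 breaks. The pyrrolidine ring and the bicyclic frame carry no changing bond.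

The drawing shows an acyl transfer from an acyl pyridinium ion to an alcohol, with a carboxylate taking the proton.

The forecaster had the drawings, the bonds that change, the method and what was asked, and no number. The forecaster pictured the reactants in the gas phase as a tightly bound ion pair. It reasoned that this pair would have to reorganise before O1 could reach C3. It thought that the isobutyryl branch and the substituted carbinol carbon would add some hindrance. The forecaster argued that the pyrrolidino group would reduce the electrophilicity of the acyl group. It concluded that the step would need a clear barrier rather than almost none.

The forecaster assumed an alcohol to be a much weaker acid than acetic acid. It reasoned that the proton should move to acetate only once O1 was substantially bonded to C3. It expected H1 to lie close to O6 at the transition state. It expected O1-C3 to be well developed there but long for a finished carbon-oxygen bond.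

The origin of energies and structures is OrbMol v2 (a neural network potential). The potential was built to copy ωB97M-V/def2-TZVPD. Each electronic energy includes a correction from a small network taught on like steps at the potential's target DFT level.

The zero is the reactant-side minimum, with gas-phase electronic energy; at the reactant end the molecules lie together as a single complex.

How high is the step? The computation gives a barrier that comes to 10.9 kcal/mol. The blind guess of 11.0 kcal/mol for the barrier proved 0.1 kcal/mol too high. Beside it stands a -16.3 kcal/mol reaction energy from the first minimum to the last, with the products still together as one complex. The barrier starts from one arrangement and conformer of the partners, and a lower one is not ruled out.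

The breaking bonds come next. The optimised reactant side has C3-N2 at 1.46 Å at the start of the path and O1-H1 at 1.00 Å at the path's start. The saddle point has C3-N2 of length 1.54 Å in the transition state and O1-H1 at 1.27 Å at the transition state.

Wiberg bond orders come from GFN2-xTB. The two breaking bonds show a bond order of 0.81 for C3-N2 in the transition structure and a bond order of 0.35 for O1-H1. The two forming bonds show a bond order of 0.37 for O1-C3 and a bond order of 0.48 for H1-O6.

Now the lengths of the forming bonds, carbon-oxygen one to begin with. The ester side has an O1-C3 distance of 1.36 Å in the path's last minimum. The computed saddle point has an O1-C3 separation of 1.92 Å at the saddle. The guess of 1.72 Å for O1-C3 lay 0.20 Å too short.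

Then the bond to the proton. The acid on the product side has H1-O6 of length 0.98 Å at the end of the path. The saddle point shows an H1-O6 distance of 1.16 Å. The forecast of 1.13 Å for H1-O6 came out 0.03 Å too short. Electronic energies include no zero-point energy, while a hydrogen moves in this step. The path ends with the pyridine off the carbon, and a shallow adduct in between cannot be ruled out at the reference level.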